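Let us start with what the drawing itself tells us. One partner is `CN=[N+]=[N-]`, with labels `C[N:2]=[N+:9]=[N-:8]`: a chain of three nitrogens, where N2 bears a methyl group, N9 in the middle bears the formal positive charge, and N8 at the open end bears the formal negative charge. The other partner is `C=CC(N)=O`, with labels `NC(=O)[CH:6]=[CH2:7]`: a carbon-carbon double bond whose inner carbon C6 bears the primary amide group, while C7 is a plain methylene end. The product is `CN1N=NC[C@@H]1C(N)=O`, a ring of five atoms in which the amide-bearing carbon sits next to the methylated nitrogen.

So the bookkeeping is simple. N2-C6 forms and N8-C7 forms. C6-C7 drops to a single bond. In the drawn product the double bond of the nitrogen chain lies between N9 and N8, and the formal charges are gone. At the saddle point the reacting atoms make a ring of five atoms, and the amide carbonyl group is s-trans to the reacting C6-C7 double bond.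

What do we want to know? Where along the path does the transition state lie? How high is it? How long are the two new bonds at different places on the way, and where does each reach the midpoint of its change? Does the path pause anywhere?

Two conventions go on the board. On the energies, the level is B3LYP-D3(BJ)/def2-SVP in the gas phase and the energies are given in electronic energy, unless something else is named; a barrier is counted from the complex of the two partners. On the bonds, the bond orders are of Wiberg's kind, in the IAO basis.

Now we walk from the reactant end and look at the two gaps, from N2 to C6 and from N8 to C7. In the calculation, 26% into the stretch of the path in which the bonds change, the electronic energy at B3LYP-D3(BJ)/def2-SVP in the gas phase stands at 14.1 kcal/mol above the complex of the two partners; N2-C6 is 2.33 Å long (bond order 0.14), N8-C7 is 2.35 Å long (0.17).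

Next we look for the top. On this path the transition state comes at 46% of the stretch of the path in which the bonds change, and judged by how far the bond changes have come, the transition state is early. The height of the saddle point comes out as a barrier of 17.6 kcal/mol in electronic energy above the complex of the two partners at B3LYP-D3(BJ)/def2-SVP in the gas phase. On the same geometries, the second method yields a barrier of 21.0 kcal/mol in electronic energy above the complex of the two partners at ωB97M-V/def2-TZVP//B3LYP-D3(BJ)/def2-SVP in the gas phase.

Beyond the top we ask each new bond for its midpoint. By the computed bond orders, N2-C6 reaches half of its change at 59% of the stretch of the path in which the bonds change, and N8-C7 reaches half of its change at 54% of that stretch. As for any pause on the way, the path has a single stage.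

What remains is the product end, where we look again at the same two distances and at the energy against our zero. Here, 97% into the stretch of the path in which the bonds change, the electronic energy at B3LYP-D3(BJ)/def2-SVP in the gas phase stands at 13.5 kcal/mol below the complex of the two partners; N2-C6 is 1.61 Å long (bond order 0.88), N8-C7 is 1.56 Å long (0.94).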